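The two atoms that must meet in `C/[N:2]=[CH:1]/[N-:5][N+:6]#[C:8]C(F)(F)F>>C[n:2]1[cH:1][n:5][n:6][c:8]1C(F)(F)F` each carry one group: N2 bears a methyl group and C8 bears the trifluoromethyl group. Between them lies a chain of three atoms. N2 is double-bonded to C1, which holds one hydrogen; C1 is joined to N5, which has the formal negative charge; N5 is joined to N6, which has the formal positive charge and a triple bond to C8. The step drawn here, read from left to right, is a ring closure of an N-imidoyl nitrile imine to a 4H-1,2,4-triazole. The product holds a five-membered ring of three nitrogen atoms and two carbon atoms. As drawn, C8-N2 forms and no bond breaks. The remaining changes run along the chain: with the ring written in localised double bonds, N5-C1 rises to a double bond, C1-N2 drops to a single bond, and C8-N6 drops to a double bond.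

Several questions stay open from the drawing alone. How far apart are C8 and N2 at the transition state? How much of the new bond exists there, and how far have the bonds of the chain moved? Does either end of the new bond change its charge on the way? How high is the climb, and where does the step end?

For what comes next, bond orders are Wiberg bond orders in the IAO basis and charges are IAO charges, at B3LYP-D3(BJ)/def2-SVP. The optimised structure has a C8-N2 distance of 2.47 Å at the transition state; the finished ring has a C8-N2 distance of 1.37 Å at the product end of the path. In bond order the new link shows a C8-N2 bond order of 0.20 at the transition state. C8-N2 stands at 12% of its change in bond order. This is an early transition state. Along the chain, the same structure has an N5-C1 bond order of 1.10 at the transition state, a C8-N6 bond order of 2.11 and a C1-N2 bond order of 1.82.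

Charge at the two ends of the new bond comes next. The path starts from C8 with a charge of -0.06 e at the reactant end of the path and N2 with a charge of -0.29 e. Next come C8 with a charge of -0.01 e at the transition state and N2 with a charge of -0.27 e.

The path has a single stage. That leaves the energies. Unless something else is named, an energy here is a free energy (low modes after Grimme, 1 M) at ωB97M-V/def2-TZVP on geometries from B3LYP-D3(BJ)/def2-SVP in the gas phase, and a barrier is counted from the minimum at the reactant end of the path. For the climb, the calculation gives a barrier in free energy (low modes after Grimme, 1 M) above the minimum at the reactant end of the path at ωB97M-V/def2-TZVP//B3LYP-D3(BJ)/def2-SVP in the gas phase that comes to 5.5 kcal/mol. The step ends with a reaction energy in free energy (low modes after Grimme, 1 M) between the minima at the two ends of the path at ωB97M-V/def2-TZVP//B3LYP-D3(BJ)/def2-SVP in the gas phase that comes to -65.8 kcal/mol.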